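Notes to self, one change across a pair of cycloadditions. Start with the drawings. With the methoxycarbonyloxy group the reaction reads `[CH2:1]=[NH+:6][CH2-:3].COC(=O)O[CH:5]=[C:7](C)C>>COC(=O)O[C@@H:5]1[CH2:1][NH:6][CH2:3][C:7]1(C)C`, and with the methoxymethyl group it reads `[CH2:1]=[NH+:6][CH2-:3].COC[CH:5]=[C:7](C)C>>COC[C@@H:5]1[CH2:1][NH:6][CH2:3][C:7]1(C)C`. The dipole `[CH2:1]=[NH+:6][CH2-:3]` is identical in both, drawn with a positive N6 between a doubly bonded C1 and a negative C3. Both alkenes carry two methyl groups on C7 and one hydrogen on C5, and the varied group takes the remaining place on C5. That puts the change directly on an atom that gets a new bond. In methoxycarbonyloxy the atom attached to C5 is an oxygen, and that oxygen carries a carbonyl carbon with a methoxy group. In methoxymethyl the atom attached to C5 is a methylene carbon, and the ether oxygen stands one atom out. C1-C5 forms and C3-C7 forms, which closes a five-membered ring through N6. C1-N6 drops to a single bond, and so does C5-C7.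

From the structures one would expect the methoxymethyl group to act as an ordinary alkyl substituent that offers the approaching dipole nothing special. The forecaster reasoned that the oxygen on C5 in the other member would have its lone pair pulled into the carbonyl, and that its inductive pull would lower the alkene orbitals. The forecaster expected the carbonyl oxygen to sit close to the hydrogen on N6 at the transition state, and that contact should steady the transition state in a way the ether could not match. The forecaster concluded that the methoxycarbonyloxy member should have the lower barrier, and it guessed a definite size for the gap.

What follows is electronic energy at ωB97M-V/def2-TZVP on geometries from B3LYP-D3(BJ)/def2-SVP in the gas phase, with each barrier counted from the separated molecules, wherever nothing else is named. Each member's transition state is the endo one; the exo paths are not compared here. Concerning the two barriers, the blind forecast that the methoxycarbonyloxy member would have the lower barrier does not hold: the barrier in electronic energy above the separated molecules at ωB97M-V/def2-TZVP//B3LYP-D3(BJ)/def2-SVP in the gas phase for the methoxymethyl member, 0.9 kcal/mol, is lower than that for the methoxycarbonyloxy member, 4.1 kcal/mol. The blind forecast of 2.0 kcal/mol for the gap by which the methoxycarbonyloxy member would lie below the other, both barriers taken in electronic energy above the separated molecules at ωB97M-V/def2-TZVP//B3LYP-D3(BJ)/def2-SVP in the gas phase, came out 5.2 kcal/mol too large. Put as one comparison across the pair, the barrier in electronic energy above the separated molecules at ωB97M-V/def2-TZVP//B3LYP-D3(BJ)/def2-SVP in the gas phase of the methoxycarbonyloxy member lies 3.2 kcal/mol above that of the methoxymethyl member.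

Now each member's saddle point, taken one piece at a time. The charges are IAO charges and the bond orders are of Wiberg's kind, in the IAO basis, at B3LYP-D3(BJ)/def2-SVP. Overall position on the path comes next: the transition state is early in both members. The varied group stands on C5. The bond to ask about now is C1-C5, and then its partner C3-C7. At the transition state of the methoxycarbonyloxy member, C1-C5 and C3-C7 are about equally far along, and C3-C7 and C1-C5 are about equally far along at the transition state of the methoxymethyl member.

Next, the two alkene carbons, starting with the one that bears the group. Here the charge on C5 at the transition state of the methoxycarbonyloxy member, -0.02 e, is more positive than that at the transition state of the methoxymethyl member, -0.20 e. At the gem-dimethyl end, the charge on C7 at the transition state of the methoxymethyl member, 0.01 e, is more positive than that at the transition state of the methoxycarbonyloxy member, -0.02 e. For the dipole's end carbons and the bond progress, the two members are about the same in the mean share of their change in bond order that the two forming bonds have made, the charge on C1, the charge on C3 and the synchronicity, all at the transition state.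

Then the product side of the step, with the ring closed: the reaction energy in electronic energy between the separate, relaxed molecules of the two sides at ωB97M-V/def2-TZVP//B3LYP-D3(BJ)/def2-SVP in the gas phase for the methoxymethyl member, -72.2 kcal/mol, and that for the methoxycarbonyloxy member, -73.1 kcal/mol, are about the same.

One last look at the barriers, on the geometries' own method: the barrier in electronic energy above the separated molecules at B3LYP-D3(BJ)/def2-SVP in the gas phase for the methoxymethyl member, -3.1 kcal/mol, is lower than that for the methoxycarbonyloxy member, 0.0 kcal/mol.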